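In the step `O=[C:9]=[CH:4]Cl.FC(F)C[CH:2]=[O:7]>>O=[C:9]1[C@H:4](Cl)[C@H:2](CC(F)F)[O:7]1`, which molecules stand on each side, and which bonds are new and which are gone? A chlorine atom sits on C4, and C2 carries a difluoroethyl chain with both fluorines on its terminal carbon. As drawn, from left to right, this step is a [2+2] cycloaddition of a ketene with a carbonyl compound to a beta-lactone. On the left, `O=[C:9]=[CH:4]Cl` is chloroketene, in which C4 is doubly bonded to C9, the central carbon of the ketene. Its partner `[O:7]=[CH:2]CC(F)F` is an aldehyde, with C2 doubly bonded to O7. On the right, `O=[C:9]1[O:7][C@@H:2](CC(F)F)[C@H:4]1Cl` is one molecule holding a four-membered ring of three carbons and one oxygen. Two bonds form, and each links the two reactants: C4-C2 joins the chlorine-bearing carbon of the ketene to the aldehyde carbon, and C9-O7 joins the central carbon of the ketene to the aldehyde oxygen. No pair of atoms comes apart: C4-C9 drops to a single bond, and C2-O7 drops to a single bond. O7, a carbonyl oxygen on the left, is the ring oxygen of the lactone on the right. Both C4 and C2 are drawn as stereocentres in the product. In this class two molecules become one; for both reaction energies the reactant side's energy is taken off the product side's: a difference between the separate, relaxed molecules of the two sides; energies, geometries and harmonic frequencies alike come from B3LYP-D3(BJ)/def2-SVP, gas phase. The electronic reaction energy of this step, -38.9 kcal/mol, becomes -34.0 kcal/mol with zero-point energy: the correction amounts to +4.9 kcal/mol. Zero-point energy is what vibrations hold even at absolute zero; where two molecules join, part of their translation and rotation turns into new vibrations, which add to the product side's zero-point energy. Class aside, over 22,029 computed steps in which two molecules become one, none larger than 28 non-hydrogen atoms, the middle one of the corrections is +4.5 kcal/mol; four in five stay between +3.4 kcal/mol and +5.6 kcal/mol; for a similar step of a class not counted here: add 4.5 kcal/mol to its electronic reaction energy; margin 1.1 kcal/mol. That margin comes from the classes counted, most of them cycloadditions, and holds less often outside them. Within the class, over 383 counted steps, the correction has its median at +4.8 kcal/mol; +4.2 kcal/mol to +5.2 kcal/mol holds four of five; this step's own correction lies inside that range. With the class known, add 4.8 kcal/mol to a further step's electronic reaction energy to get the one with zero-point energy, with a margin of 0.6 kcal/mol, that range's farthest reach from its median; both margins are on the correction between the two kinds of energy, neither on the level's own error. On this step, by the count of molecules alone, -38.9 kcal/mol plus 4.5 kcal/mol gives -34.4 kcal/mol, 0.4 kcal/mol from the computed -34.0 kcal/mol: inside the count's margin of 1.1 kcal/mol. The class's rule yields -38.9 kcal/mol plus 4.8 kcal/mol, that is -34.1 kcal/mol, and leaves 0.1 kcal/mol to the computed -34.0 kcal/mol: inside the class's margin of 0.6 kcal/mol; the nearer estimate is the class's.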